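`F[C:4]([CH:3]=[CH2:8])=[CH2:2].COC(=O)[C:9](Cl)=[CH2:1]`

When one group on C9 changes and the rest of the reaction stays as drawn, which other quantity changes along with the barrier?

What do the four members share? Each joins the same diene, `C=CC(=C)F`, to a partner that carries an ester group on C9 and has a methylene end at C1. Read on the chloro member, the change is `F[C:4]([CH:3]=[CH2:8])=[CH2:2].COC(=O)[C:9](Cl)=[CH2:1]>>COC(=O)[C@:9]1(Cl)[CH2:8][CH:3]=[C:4](F)[CH2:2][CH2:1]1`. Two bonds form, C8-C9 and C2-C1. The reacting atoms make up a ring of six atoms at the transition state. C3-C4 rises to a double bond. C8-C3, C4-C2 and C9-C1 each drop to a single bond. The product, `COC(=O)[C@:9]1(Cl)[CH2:8][CH:3]=[C:4](F)[CH2:2][CH2:1]1`, keeps the fluorine on C4 and has its ring double bond between C3 and C4.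

What differs, and where does it sit? Only the group on C9, the carbon that takes up the new bond to C8. The partners are `[CH2:1]=[C:9](Cl)C(=O)OC` in the chloro member, `[CH2:1]=[C:9](SC)C(=O)OC` in the methylthio member, `[CH2:1]=[C:9](F)C(=O)OC` in the fluoro member and `[CH2:1]=[C:9](CO)C(=O)OC` in the hydroxymethyl member. The varied group stands directly on a reacting atom, one bond away from C1, the other atom of the partner that takes up a new bond. As drawn, the members fall into three groups by the atom bound to C9: a halogen in the chloro and fluoro members, sulfur in the methylthio member, carbon in the hydroxymethyl member.

How high is the barrier for each? Energies are given in electronic energy at ωB97M-V/def2-TZVP//B3LYP-D3(BJ)/def2-SVP in the gas phase, unless something else is named, and a barrier is counted from the separated molecules. In rising order of the barrier in electronic energy above the separated molecules at ωB97M-V/def2-TZVP//B3LYP-D3(BJ)/def2-SVP in the gas phase: the chloro member, 17.7 kcal/mol; the hydroxymethyl member, 19.0 kcal/mol, and the fluoro member, 19.9 kcal/mol, about the same; the methylthio member, 21.3 kcal/mol. Across the series the calculation finds a range of 3.6 kcal/mol between the lowest and the highest value of the barrier in electronic energy above the separated molecules at ωB97M-V/def2-TZVP//B3LYP-D3(BJ)/def2-SVP in the gas phase in the series.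

What do the structures at the transition state look like? Bond orders are Wiberg bond orders in the IAO basis, at B3LYP-D3(BJ)/def2-SVP. The transition state is early in all four members. The two forming bonds have made 35% of their change in bond order on average at the transition state of the chloro member, and the two forming bonds have made 35% of their change in bond order on average at the transition state of the methylthio member. For the other two, the two forming bonds have made 34% of their change in bond order on average at the transition state of the fluoro member, and the two forming bonds have made 34% of their change in bond order on average at the transition state of the hydroxymethyl member.

Which of the two new bonds has come further? C8-C9 at the transition state of the chloro member, 2.59 Å, is longer than C2-C1, 2.02 Å, and at the transition state of the chloro member, C8-C9 is less advanced than C2-C1. The optimised structure of the methylthio member has C8-C9 at 2.80 Å and C2-C1 at 1.95 Å at the transition state of the methylthio member, and at the transition state of the methylthio member, C8-C9 is less advanced than C2-C1.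

Now one length across all four. In rising order of the length of C2-C1 at the transition state: the methylthio member, 1.95 Å; the chloro member, 2.02 Å; the hydroxymethyl member, 2.06 Å, and the fluoro member, 2.08 Å, about the same. Does the C2-C1 distance go along with the barrier? Among the four members, in three of the five pairs that differ in both, the lower barrier in electronic energy above the separated molecules at ωB97M-V/def2-TZVP//B3LYP-D3(BJ)/def2-SVP in the gas phase goes with the longer C2-C1 distance at the transition state, in the other two with the shorter: the two do not go one way together.

The next quantity is how evenly the two new bonds change. In rising order of the synchronicity at the transition state: the methylthio member, 0.48; the chloro member, 0.59; the hydroxymethyl member, 0.65, and the fluoro member, 0.68, about the same.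

What of the two sides of the reaction, the separate molecules at its start and at its finish? Now the reaction energies. In rising order of the reaction energy in electronic energy between the separate, relaxed molecules of the two sides at ωB97M-V/def2-TZVP//B3LYP-D3(BJ)/def2-SVP in the gas phase: the chloro member, -49.8 kcal/mol, and the fluoro member, -49.2 kcal/mol, about the same; the hydroxymethyl member, -47.6 kcal/mol, and the methylthio member, -47.0 kcal/mol, about the same. Does the reaction energy go along with the barrier here? Among the four members, in every pair that differs in both, the lower barrier in electronic energy above the separated molecules at ωB97M-V/def2-TZVP//B3LYP-D3(BJ)/def2-SVP in the gas phase goes with the lower reaction energy between the separate, relaxed molecules of the two sides; in two further pairs the barrier differs though the reaction energy does not.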